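Take the reaction as drawn, and you can read the groups on the reacting atoms straight off it: `CC[N+:7](=[CH2:9])[O-:6].NC(=O)[CH:4]=[CH2:8]>>CC[N:7]1[CH2:9][CH2:8][C@H:4](C(N)=O)[O:6]1`. What sits where? On the left stands `CC[N+:7](=[CH2:9])[O-:6]`. Its nitrogen, N7, carries an ethyl group and a formal positive charge. Its oxygen, O6, is bonded to N7 alone and carries a formal negative charge. Its carbon, C9, is a methylene end, doubly bonded to N7 and bearing two hydrogens. The partner is `NC(=O)[CH:4]=[CH2:8]`. Here C4 carries one hydrogen and a primary amide group, attached through the carbonyl carbon of that group, and C8 is a methylene end, doubly bonded to C4. The step drawn here, read from left to right, is a 1,3-dipolar cycloaddition of a nitrone to an alkene.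

Which atoms meet? Follow the labels across the arrow and you find two new bonds, each joining one molecule to the other. C9-C8 forms, linking the two methylene ends. O6-C4 forms, linking the oxygen to the carbon that carries the amide group. Meanwhile, C9-N7 drops to a single bond, and C8-C4 drops to a single bond. At the saddle point, the reacting atoms form a ring of five atoms, and the shape is exo, with the amide carbonyl group s-cis to the reacting C8-C4 double bond.

And what do you have on the right? A new five-membered ring runs through N7, C9, C8, C4 and O6. N7 keeps its ethyl group, and neither N7 nor O6 has a formal charge any more. C4 now bears O6, one hydrogen and the amide group, and it is drawn as a stereocentre.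

Barriers from the complex of the two partners, in electronic energy, in the gas phase, on geometries optimised at B3LYP-D3(BJ)/def2-SVP. Counted from the separated molecules this step's barrier at B3LYP-D3(BJ)/def2-SVP is 1.9 kcal/mol: the two first bind to a complex 8.3 kcal/mol below them, and it is from that complex that the climb to the saddle point starts; so the barriers here count from it. The depth of the complex is no sharp number here: in a double-zeta basis close partners borrow each other's basis functions, and that lowers both the complex and the transition state by a few kcal/mol against the separated molecules. 10.2 kcal/mol at B3LYP-D3(BJ)/def2-SVP, 13.7 kcal/mol at ωB97M-V/def2-TZVP: this step's barrier moves by +3.5 kcal/mol between the two. In its class, 386 steps computed alike, the same change comes to +2.8 kcal/mol in the median and to between +1.4 kcal/mol and +4.1 kcal/mol in eight of ten: this step lies inside that span. In eight of ten or more of these steps the class's median, added to the barrier at B3LYP-D3(BJ)/def2-SVP, gave the barrier at ωB97M-V/def2-TZVP to within 1.4 kcal/mol: on a next step of the class computed alike allow for that much. For this step too the sum came within the allowance: 13.0 kcal/mol, 0.7 kcal/mol from its barrier at ωB97M-V/def2-TZVP; without the median added the miss is 3.5 kcal/mol; this step is one of the 386 steps counted.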